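The forecaster saw the structures of the step, `C=C/[CH:7]=[N+:2](\C)[CH2-:9].CO[C:1]#[C:6]C>>C=C[C@@H:7]1[N:2](C)[CH2:9][C:1](OC)=[C:6]1C`, and it was told which bonds change, at which level of theory and in which medium; it saw no number of the calculation. The step drawn here, read from left to right, is a 1,3-dipolar cycloaddition of an azomethine ylide to an alkyne. Partner A is `C=C/[CH:7]=[N+:2](/[CH2-:9])C`, which bears N2, C7 and C9, and partner B is `C[C:6]#[C:1]OC`, which bears C1 and C6.

In partner A, C7 carries the vinyl group, N2 carries a methyl group and a formal positive charge, and C9 is a methylene end with a formal negative charge. In partner B, C1 carries the methoxy group and C6 carries a methyl group. C7-C6 and C9-C1 form, and a ring of five atoms closes through N2, C7, C6, C1 and C9. C7-N2 drops to a single bond, and C6-C1 is drawn triple in partner B and double in the product.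

The forecaster reasoned that the unsubstituted methylene end C9 would be the more nucleophilic terminus. It reasoned that the vinyl group would draw charge away from C7 and make that end the less reactive one. It thought that the methoxy group would polarise the triple bond and leave C1 the carbon better able to accept electron density. The forecaster concluded that the transition state should be asynchronous, with C9-C1 more advanced than C7-C6. It expected C9-C1 to be the shorter of the two forming bonds at the saddle point. It judged the position of the transition state to be central on account of that asynchrony. The forecaster argued that partner B would be a poor electrophilic partner for this dipole. It thought that an alkyne would react less readily than an activated alkene. It judged that both points should enter its estimate of the barrier above the complex of the two partners.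

The calculation starts from the frontier orbitals of the separate partners. The gap from the HOMO of partner A to the LUMO of partner B at B3LYP-D3(BJ)/def2-SVP, 5.6 eV, is larger than the gap from the HOMO of partner B to the LUMO of partner A at B3LYP-D3(BJ)/def2-SVP, 5.3 eV. For the energies, what follows is electronic energy at ωB97M-V/def2-TZVP on geometries from B3LYP-D3(BJ)/def2-SVP in the gas phase, with each barrier counted from the complex of the two partners, wherever nothing else is named. The climb to the saddle point comes out as a barrier of 6.6 kcal/mol above the complex of the two partners, in electronic energy at ωB97M-V/def2-TZVP//B3LYP-D3(BJ)/def2-SVP in the gas phase. The blind forecast of 12.0 kcal/mol for the barrier in electronic energy above the complex of the two partners at ωB97M-V/def2-TZVP//B3LYP-D3(BJ)/def2-SVP in the gas phase lies 5.4 kcal/mol over the calculated value. The step as a whole comes with a reaction energy of -82.8 kcal/mol between the minima at the two ends of the path, in electronic energy at ωB97M-V/def2-TZVP//B3LYP-D3(BJ)/def2-SVP in the gas phase.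

The geometry of the saddle point comes next, and the optimised structure has C7-C6 at 2.79 Å at the transition state. The forecast of 2.50 Å for C7-C6 is 0.29 Å shorter than the calculated value. The second new bond stands at C9-C1 at 2.34 Å. The forecast of 2.15 Å for C9-C1 is 0.19 Å shorter than the calculated value. The ring then carries C7-C6 at 1.53 Å at the product end of the path and C9-C1 at 1.51 Å.

As to the progress of the bonds, charges are IAO charges and bond orders are Wiberg bond orders in the IAO basis, at B3LYP-D3(BJ)/def2-SVP. The saddle point has a C7-C6 bond order of 0.12 at the transition state and a C9-C1 bond order of 0.21. The two forming bonds have made 16% of their change in bond order on average. Around the ring the same structure shows a C7-N2 bond order of 1.30, a C6-C1 bond order of 2.50 and an N2-C9 bond order of 1.33. Its two new bonds give a synchronicity of 0.73 at the transition state. Partner A has given up 0.12 e of charge at the transition state, and partner B has taken up 0.12 e of charge at the transition state. On the position of the saddle point along the path, the blind forecast that the transition state would be central does not hold: the saddle point is early.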